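Read the groups off the drawing first: `C([CH:8]=[CH2:1])N1C(=O)[C@@]2(c3cnn(Cc4ccc(cc4)Cl)c3NC(=O)C2)c2c1[c:9]cc(c2)C(F)(F)F>>c1c(C(F)(F)F)cc2c3N(C[CH:8][CH2:1][c:9]31)C([C@@]12CC(Nc2n(ncc21)Cc1ccc(Cl)cc1)=O)=O`. What sits at the reacting atoms? C9 is the open carbon of the benzene ring, next to the ring carbon that carries the lactam nitrogen. That nitrogen bears the allyl group, with C8 as its inner alkene carbon and C1 as its terminal methylene. Which bonds change? C1-C9 forms, and C1-C8 drops to a single bond. In the product, C8 carries the open valence. What happens here is an attack of an aryl radical on an allyl group that makes a six-membered ring.

What would you predict from the structures alone? The forecaster reasoned that an aryl radical would be very reactive and that the step would release much energy. The forecaster concluded that the transition state should be early, with a long forming bond. It reasoned that a plain addition to a terminal alkene would have only a small intrinsic barrier. The forecaster thought that the five-membered lactam would push C9 and the allyl arm apart. It expected the alkene to twist toward the radical orbital on a short tether. That cost should lift the barrier above the intermolecular value. The forecaster judged that tether compression would also shape the forming bond.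

Now, how long is the new bond at the saddle point? The computation shows C1-C9 measuring 2.33 Å at the transition state. The forecast of 2.30 Å for C1-C9 proved 0.03 Å too short. And the alkene bond? For it you have C1-C8 measuring 1.32 Å at the reactant end of the path, then a C1-C8 distance of 1.35 Å in the transition state. The other side of this step shows C1-C9 measuring 1.51 Å in the path's last minimum and a C1-C8 distance of 1.49 Å in the path's last minimum.

What is the barrier? For what comes now, the scale is gas-phase electronic energy, from the path's first minimum. The neural network potential OrbMol v2 produced energies and geometries. The step needs a 4.9 kcal/mol barrier. The blind guess of 7.5 kcal/mol for the barrier came out 2.6 kcal/mol too high. And where does the step finish? You are left with a reaction energy that comes to -38.1 kcal/mol between the two end minima. A single initial conformer lies behind the barrier. The potential imitates ωB97M-V in def2-TZVPD.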